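Let us write the step on the board: `[O-:5][c:8]1c(c2c(cccc2)oc1-c1occc1)=O.C([CH2:3][Br:1])=C>>c1ccc(-c2oc3c(c([c:8]2[O:5][CH2:3]C=C)=O)cccc3)o1.[Br-:1]`. O5 carries the formal negative charge and sits on C8. One neighbour of C8 is the ring carbonyl carbon, and the other neighbour bears a furan ring. The central ring has six members, one of them an oxygen, and a benzene ring is fused to it. In the other reactant, C3 is a methylene carbon bearing Br1 and a vinyl group.

What happens here is a displacement of halide from an alkyl halide by an aryloxide.

As drawn, O5-C3 forms and C3-Br1 breaks. In the product the allyl group sits on O5 and bromide stands alone as an anion.

What would someone make of these groups from the drawing alone? The forecaster reasoned that the charge on O5 would spread into the neighbouring ring carbonyl and the conjugated ring system, but it was mistaken about the carbonyl, which is cross-conjugated: resonance carries the charge to the furan-bearing carbon instead. It reasoned that the spreading it had assumed would weaken O5 as a nucleophile and raise the barrier. The forecaster expected help from the vinyl group on C3 and from bromide as a good leaving group. The forecaster expected a clearly exothermic step. The forecaster inferred a transition state somewhat early to central from that. The forecaster expected C3-Br1 to be clearly stretched there and O5-C3 to stay long.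

Let us put numbers on those two bonds. The allyl bromide shows C3-Br1 at 1.98 Å in the path's first minimum. The saddle point shows lengths of 2.06 Å for O5-C3 and 2.50 Å for C3-Br1 in the transition structure. The product shows O5-C3 measuring 1.45 Å at the product end. Concerning the oxygen side, the blind guess of 2.02 Å for O5-C3 at the saddle ended up 0.04 Å too short. The guess of 2.38 Å for C3-Br1 lay 0.12 Å too short.

How much bonding do we find at the saddle point? We need a definition here: GFN2-xTB provided both the charges and the Wiberg bond orders. Our board now carries an O5-C3 bond order of 0.27 at the saddle point, a C3-Br1 bond order of 0.45 and a C8-O5 bond order of 1.34.

Which partner gives up charge? The substrate has given up charge at the saddle point, and the allyl bromide has taken up charge at the transition state.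

Now we come to the height of the step. The zero is the partners' complex, in gas-phase free energy (low modes treated after Grimme, 298 K, 1 atm), except where stated. OrbMol v2 (a neural network potential) yielded both energies and geometries. For this step the calculation returns a 13.7 kcal/mol barrier. The blind forecast of 14.0 kcal/mol for the barrier was 0.3 kcal/mol too high. The barrier comes from one starting conformer. The potential approximates ωB97M-V with def2-TZVPD.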